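`Cl/[CH:3]=[CH:7]/[CH:1]=[CH2:9].O=C1C=C(Br)C(=O)[CH:5]=[CH:2]1`

The forecaster reasoned that the four-carbon chain of the chlorinated diene would add across the C5-C2 double bond of the quinone in a single event. As drawn, the two molecules are `[CH2:9]=[CH:1]/[CH:7]=[CH:3]/Cl` and `O=C1[CH:2]=[CH:5]C(=O)C(Br)=C1`, and the product is `O=C1C=C(Br)C(=O)[C@@H:5]2[CH2:9][CH:1]=[CH:7][C@H:3](Cl)[C@H:2]12`. Two bonds form, C9-C5 and C3-C2, and they close a new six-membered ring onto the quinone ring.

Which end of the chain would bond more readily? The forecaster thought that the unsubstituted terminus C9 would carry the larger reactive coefficient. It reasoned that chlorine on C3 would donate weakly through its lone pair while pulling electron density away inductively. C9-C5 was therefore expected to be the shorter of the two forming bonds at the saddle point, and C3-C2 was expected to be the longer one.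

Where along the path would the saddle point lie? The forecaster argued that both C5 and C2 stand next to a carbonyl group, and that the bromine elsewhere on the ring should make the quinone a still better acceptor. With an acceptor of that kind and an exergonic reaction, the forecaster expected a transition state close to the reactants, that is, an early one.

How high would the barrier be? The forecaster assumed an entropy cost for bringing two molecules together. On top of that it expected an enthalpic part set by a good quinone acceptor meeting a halogenated diene, which it thought to be a weaker nucleophile.

Now to the calculation, beginning with names: partner A is `[CH2:9]=[CH:1]/[CH:7]=[CH:3]/Cl`, which bears C1, C3, C7 and C9, and partner B is `O=C1[CH:2]=[CH:5]C(=O)C(Br)=C1`, which bears C2 and C5. The reacting atoms form a ring of six atoms at the endo saddle point, and the path has a single stage.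

The geometry comes next. At the unsubstituted end of the chain the optimised structure has C9-C5 at 2.12 Å at the transition state. The forecast of 2.20 Å for C9-C5 came out 0.08 Å too long, which counts as a hit.

At the chlorine-bearing end the same structure shows C3-C2 at 2.32 Å. For this second distance, the forecast of 2.45 Å for C3-C2 came out 0.13 Å too long, which counts as a hit.

How far have the bonds come? A word on definitions is needed here: the bond orders are of Wiberg's kind, in the IAO basis and the charges are IAO charges, at B3LYP-D3(BJ)/def2-SVP. By that count, C9-C5 has made 41% of its change in bond order at the transition state, and C3-C2 has made 30% of its change in bond order. Over the pair, the two forming bonds have made 36% of their change in bond order on average. On the position of the saddle point, the blind forecast that the transition state would be early holds: this is an early transition state.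

What remains is the height of the barrier. As a convention, energies are given in free energy (harmonic, 1 M) at ωB97X-D/def2-SVP//B3LYP-D3(BJ)/def2-SVP in the gas phase, unless something else is named, and a barrier is counted from the separated molecules. The method matters for this quantity: the barrier in free energy (harmonic, 1 M) above the separated molecules in the gas phase, always with the saddle point and the minima on both sides as optimised at B3LYP-D3(BJ)/def2-SVP, comes to 20.2 kcal/mol at B3LYP-D3(BJ)/def2-SVP, 17.9 kcal/mol at PBE0-D3(BJ)/def2-SVP, 27.4 kcal/mol at ωB97M-V/def2-TZVP, 29.4 kcal/mol at ωB97X-D/def2-TZVP and 25.1 kcal/mol at ωB97X-D/def2-SVP. Concerning that last value, the blind forecast of 27.5 kcal/mol for the barrier in free energy (harmonic, 1 M) above the separated molecules at ωB97X-D/def2-SVP//B3LYP-D3(BJ)/def2-SVP in the gas phase came out 2.4 kcal/mol too high.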